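Two bonds have to be made in `Br[C:9](=[CH2:4])[CH:3]=[O:8].CCO[CH:7]=[CH2:1]>>CCO[C@@H:7]1[CH2:4][C:9](Br)=[CH:3][O:8][CH2:1]1`, C4-C7 and O8-C1, and none is drawn as breaking outright. As drawn, from left to right, this step is a hetero-Diels-Alder reaction of a heterodiene with an alkene.

The heterodiene is `Br[C:9](=[CH2:4])[CH:3]=[O:8]`, an unsaturated aldehyde: its four-atom chain runs from the methylene carbon C4 through C9, which carries the bromine, and the aldehyde carbon C3, which carries one hydrogen, to the oxygen O8. The alkene is `CCO[CH:7]=[CH2:1]`, ethyl vinyl ether: C7 carries the ethoxy group and one hydrogen, and C1 is a methylene end. C4-C9 drops to a single bond, C3-O8 drops to a single bond, C7-C1 drops to a single bond, and C9-C3 rises to a double bond. The product `CCO[C@H:7]1[CH2:1][O:8][CH:3]=[C:9](Br)[CH2:4]1` has a six-membered ring with one oxygen in it. In that ring O8 bears C3 and C1, and C7 bears the ethoxy group, one hydrogen, C4 and C1.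

Both barriers count from the separated molecules, at B3LYP-D3(BJ)/def2-SVP in the gas phase, with geometries and harmonic frequencies of that level; in this class two molecules meet at the saddle point. This step's numbers are for its exo transition state, which lies above the endo one. At absolute zero the vibrations still hold energy, the zero-point energy; its change up to the saddle point corrects the electronic barrier. +2.0 kcal/mol: that is the correction of this step, whose barrier is 24.3 kcal/mol in electronic energy and 26.3 kcal/mol with zero-point energy. In the 153 steps counted for this class the median correction is +1.7 kcal/mol, four in five from +1.4 kcal/mol to +2.0 kcal/mol; this step's correction lies at the upper end of that range. An estimate for a further step of the class: its electronic barrier and 1.7 kcal/mol on top, give or take 0.3 kcal/mol; at least four counted steps in five bear that out. On this step the rule predicts 26.0 kcal/mol, the calculation finds 26.3 kcal/mol, 0.3 kcal/mol away, inside the margin. With the geometries unchanged, a better level, ωB97M-V/def2-TZVP, gives this step an electronic barrier of 31.9 kcal/mol.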